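In `CO/[CH:9]=[CH:6]/[CH:3]=[CH:8]/C.O=C1OC[CH:1]=[CH:5]1>>CO[C@@H:9]1[CH:6]=[CH:3][C@H:8](C)[C@H:5]2C(=O)OC[C@@H:1]12`, two bonds have to be made: C8-C5 and C9-C1. No bond breaks outright. C5-C1 drops to a single bond, C8-C3 drops to a single bond, C6-C9 drops to a single bond, and C3-C6 gains double-bond character. The new ring holds six atoms: C9, C6, C3, C8, C5 and C1. C9 carries the methoxy group and C8 carries the methyl group. C5 is joined to the carbonyl carbon of the five-membered ring, and C1 to its methylene carbon. The step drawn here, read from left to right, is a Diels-Alder reaction. The transition state in the calculation is exo, and its reacting atoms form a ring of six.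

One saddle point can be quoted as several different numbers. How high, to begin with, is the barrier of this step? Energies are given in electronic energy at ωB97M-V/def2-TZVP//B3LYP-D3(BJ)/def2-SVP in the gas phase and a barrier is counted from the separated molecules, unless something else is named. The calculation gives the step a 19.9 kcal/mol barrier at ωB97M-V/def2-TZVP//B3LYP-D3(BJ)/def2-SVP in the gas phase, in electronic energy, above the separated molecules.

From where else can that climb be counted? The two partners also form a complex, the minimum at the reactant end of the path, and that minimum is a starting point of its own. Counted from there, the same saddle point has a 23.3 kcal/mol barrier at ωB97M-V/def2-TZVP//B3LYP-D3(BJ)/def2-SVP in the gas phase, in electronic energy, above the complex of the two partners. How far apart do the two zeros lie at the level of the geometries? Counted from the complex of the two partners the barrier in electronic energy at B3LYP-D3(BJ)/def2-SVP in the gas phase is 5.7 kcal/mol higher than counted from the separated molecules. The depth of the complex is no sharp number here: in a double-zeta basis close partners borrow each other's basis functions, and that lowers both the complex and the transition state by a few kcal/mol against the separated molecules.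

Now the structures stay as they are and only the method changes. What does each level make of them? In the calculation, keeping the structures of the saddle point and of the minima on both sides as B3LYP-D3(BJ)/def2-SVP gave them, the barrier in electronic energy above the separated molecules in the gas phase is 12.7 kcal/mol at B3LYP-D3(BJ)/def2-SVP, 24.4 kcal/mol at B3LYP/6-31G(d), 14.8 kcal/mol at M06-2X/6-31G(d), 10.8 kcal/mol at PBE0-D3(BJ)/def2-SVP and 19.9 kcal/mol at ωB97M-V/def2-TZVP.

How does each shift look against the geometry's own level? Taken in turn, from B3LYP-D3(BJ)/def2-SVP to B3LYP/6-31G(d)//B3LYP-D3(BJ)/def2-SVP the barrier, counted from the separated molecules, rises by 11.7 kcal/mol; both barriers are in electronic energy in the gas phase. In the same way, from B3LYP-D3(BJ)/def2-SVP to M06-2X/6-31G(d)//B3LYP-D3(BJ)/def2-SVP the barrier, counted from the separated molecules, rises by 2.1 kcal/mol; both barriers are in electronic energy in the gas phase. Likewise, from B3LYP-D3(BJ)/def2-SVP to PBE0-D3(BJ)/def2-SVP//B3LYP-D3(BJ)/def2-SVP the barrier, counted from the separated molecules, falls by 1.9 kcal/mol; both barriers are in electronic energy in the gas phase.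

What does a continuum solvent do to the barrier? Three models answer this question, each on the same structures. With the polarizable continuum, at B3LYP-D3(BJ)/def2-SVP, in electronic energy, a conductor-like polarizable continuum model of acetonitrile in place of the gas phase raises the barrier, counted from the separated molecules, by 1.8 kcal/mol. Next, at B3LYP-D3(BJ)/def2-SVP, in electronic energy, the SMD (solvation model based on density) continuum model of acetonitrile in place of the gas phase raises the barrier, counted from the separated molecules, by 2.4 kcal/mol. Then, at B3LYP-D3(BJ)/def2-SVP, in electronic energy, the SMD (solvation model based on density) continuum model of toluene in place of the gas phase raises the barrier, counted from the separated molecules, by 2.0 kcal/mol.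

Where does the step lead once both new bonds stand? The path has a reaction energy of -29.2 kcal/mol at B3LYP-D3(BJ)/def2-SVP in the gas phase, in electronic energy, between the minima at the two ends of the path. The calculation also finds a reaction energy of -33.6 kcal/mol at ωB97M-V/def2-TZVP//B3LYP-D3(BJ)/def2-SVP in the gas phase, in electronic energy, between the minima at the two ends of the path.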